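Student: How high is the barrier when these two molecules add to each other, and what does the transition state look like?

Tutor: Let me begin with what a forecaster thought on seeing nothing but the drawn structures. The forecaster pictured a cycloaddition in which the two ends of the ring's diene unit close onto the two alkene carbons of the amide. The forecaster reasoned that the ring keeps the diene unit ready to react, which should spare one cost on that side. To the forecaster the amide group polarised the alkene, so that the unsubstituted end would meet the diene terminus next to the chlorine-bearing carbon. From that polarisation it reasoned that the bond at the unsubstituted carbon should be the shorter one at the saddle point, while the bond to the amide-bearing carbon should stay long. For the barrier, the forecaster argued that a dienophile of middling reactivity would meet a diene made somewhat less reactive by its halogen. It reasoned further that bringing two molecules together should cost free energy on top. On the look of the saddle point, the forecaster judged that both new bonds would stand roughly midway between contact and a full single bond, so it guessed a central transition state.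

Now to the molecules themselves, with names we can keep: partner A is `Cl[C:3]1=[CH:8]CC[CH:7]=[CH:4]1`, which bears C3, C4, C7 and C8, and partner B is `[CH2:2]=[CH:6]C(N)=O`, which bears C2 and C6. Reading the drawn reaction `Cl[C:3]1=[CH:8]CC[CH:7]=[CH:4]1.NC(=O)[CH:6]=[CH2:2]>>NC(=O)[C@H:6]1[C@@H:7]2CC[C@@H:8]([C:3](Cl)=[CH:4]2)[CH2:2]1`, C8-C2 forms and C7-C6 forms. C3-C4 rises to a double bond. C8-C3 drops to a single bond, C4-C7 drops to a single bond, and C2-C6 drops to a single bond. The product `NC(=O)[C@@H:6]1[CH2:2][C@H:8]2CC[C@@H:7]1[CH:4]=[C:3]2Cl` is bicyclic, with the chlorine still on C3 and the amide group on C6. At the transition state the reacting atoms form a ring of six atoms, and its shape is endo, with s-cis for the amide partner.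

Start with the geometry. In the optimised saddle point the bond at the methylene end shows a C8-C2 distance of 2.13 Å at the transition state. On that distance, the forecast of 2.12 Å for C8-C2 was 0.01 Å too short, which counts as a hit. The other new bond has a C7-C6 distance of 2.44 Å. The forecast of 2.45 Å for C7-C6 was 0.01 Å too long, which counts as a hit. For scale, the finished bonds show a C8-C2 distance of 1.55 Å at the product end of the path and a C7-C6 distance of 1.56 Å.

Then the energy, and a convention comes with it: unless something else is named, an energy here is a free energy (harmonic, 1 M) at PBE0-D3(BJ)/def2-TZVP on geometries from B3LYP-D3(BJ)/def2-SVP in the gas phase, and a barrier is counted from the separated molecules. Splitting the climb into its parts, the 19.6 kcal/mol of electronic energy to distort partner A, the 8.3 kcal/mol of electronic energy to distort partner B and the electronic interaction energy of -17.7 kcal/mol between them add up to the barrier of 10.2 kcal/mol in electronic energy above the separated molecules at B3LYP-D3(BJ)/def2-SVP in the gas phase. With the thermal terms included, the calculation finds a barrier in free energy (harmonic, 1 M) above the separated molecules at PBE0-D3(BJ)/def2-TZVP//B3LYP-D3(BJ)/def2-SVP in the gas phase that comes to 25.4 kcal/mol. As for the height, the blind forecast of 28.0 kcal/mol for the barrier in free energy (harmonic, 1 M) above the separated molecules at PBE0-D3(BJ)/def2-TZVP//B3LYP-D3(BJ)/def2-SVP in the gas phase was 2.6 kcal/mol too high. The addition ends at a reaction energy of -25.0 kcal/mol in free energy (harmonic, 1 M) between the separate, relaxed molecules of the two sides at PBE0-D3(BJ)/def2-TZVP//B3LYP-D3(BJ)/def2-SVP in the gas phase.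

What remains is how far the bonds have come at the saddle point, and for that one more definition is needed: by bond order is meant the Wiberg bond order in the IAO basis, by charge the IAO charge, at B3LYP-D3(BJ)/def2-SVP. For the two new bonds, C8-C2 stands at 41% of its change in bond order at the transition state, and C7-C6 stands at 26% of its change in bond order. Over the pair, the two forming bonds have made 34% of their change in bond order on average. Concerning the position of the saddle point along the path, the blind forecast that the transition state would be central does not hold: this is an early transition state.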